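Question: for the addition of `C=O` to `CC(C)=C(C)N` that gives `CC1(C)CC1(N)CO`, how high is the barrier, and what does the saddle point look like?

The forecaster could see the drawn structures, the list of bonds that change, and what was asked; it could see no length, no bond order and no energy. The labelled reaction is `C[C:1](C)=[C:3](N)[CH3:5].[O:2]=[CH2:6]>>C[C:1]1(C)[C:3](N)([CH2:6][OH:2])[CH2:5]1`. Read off the drawing, C3 carries the amino group and the methyl carbon C5, and C1 carries two methyl groups. Three bonds form, namely C3-C6, O2-H5 and C1-C5. One bond, C5-H5, breaks. The product holds a three-membered ring made of C1, C3 and C5, with a hydroxymethyl group on C3.

The forecaster reasoned that this differs from an ordinary ene reaction, where the carbonyl carbon would attack C1. It thought that the amino group makes C1 the nucleophilic carbon, so that attack at C3 would get no help from the nitrogen lone pair. The closure of a small ring in the same event should add to the cost, in the forecaster's view. The forecaster expected a high barrier for such a forced reorganisation of several bonds. For the hydrogen, the forecaster pictured C3-C6 as largely made and the oxygen as alkoxide-like, pulling H5 from C5. It expected H5 to stand roughly between its two partners, slightly nearer to O2. The forecaster thought that C1-C5 would be the least developed contact, because C5 should need to turn and take on carbanion or radical character before it could reach C1. It guessed a distance between the reactant separation and the product bond length. The forecaster argued that the energy balance should push the transition state to neither side. With one hydrogen in transfer, one carbon-carbon bond advanced and the ring bond little developed, the forecaster judged the overall position to be central.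

The RGD1 data set reports no path followed from this saddle point at a DFT level; it assigned the saddle point to this reaction with a trained classifier. The saddle point and the energies are the set's: electronic energies at B3LYP-D3/TZVP in the gas phase, each side as the set optimised it, each molecule on its own. Ours, at B3LYP-D3(BJ)/def2-SVP on the set's geometries, are the bond orders (Wiberg, IAO basis) and the IAO charges.

At the saddle point the reacting atoms form a ring of six atoms. The ring-closing contact comes out as C1-C5 at 2.19 Å at the transition state, and the forecast of 2.15 Å for C1-C5 came out 0.04 Å too short, which counts as a hit. For the hydrogen, the optimised structure has O2-H5 at 1.41 Å and C5-H5 at 1.26 Å. H5 is thus nearer to C5, so the guess that it would stand slightly nearer to O2 did not hold. On the oxygen side of that transfer, the forecast of 1.30 Å for O2-H5 came out 0.11 Å too short, which counts as a hit. The bond to the carbonyl carbon appears as C3-C6 at 1.64 Å, with C3-C6 with a bond order of 0.81.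

How far has each bond come? In shares of the change in bond order, C3-C6 has made 83% of its change in bond order, while C1-C5 has made 35% of its change in bond order. For the two bonds to hydrogen, O2-H5 has made 36% of its change in bond order, and C5-H5 has made 39% of its change in bond order. Over all four, the four forming and breaking bonds have made 48% of their change in bond order on average. As to where the saddle point stands between the two sides, the blind forecast that the transition state would be central holds: the saddle point is central.

Now the energies. The step has a -4.0 kcal/mol reaction energy. The back reaction faces a reverse barrier above the product that comes to 59.3 kcal/mol. In the forward direction the calculation finds a barrier above the separate reactants that comes to 55.2 kcal/mol; the blind forecast of 70.0 kcal/mol for the barrier came out 14.8 kcal/mol too high.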